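Here is the step for today, and I want you to read it with me as drawn: `Fc1cccc([CH:7]=[O+:2][BH3-:9])c1>>Fc1cccc([CH2:7][O:2][BH2:9])c1`. What sits on the reacting atoms? Start at C7. In the reactant, `[BH3-:9][O+:2]=[CH:7]c1cccc(F)c1`, C7 carries one hydrogen of its own and a benzene ring, and it is drawn with a double bond to O2. That ring has six carbons. The ring carbon bonded to C7 has two ring neighbours that carry hydrogen, and the fluorine stands one position further round, meta to C7. And O2? It is bonded to C7 and B9 and to nothing else, and it carries the formal plus charge. B9 carries the formal minus charge and three hydrogens, one of them named H9. What you have is the oxygen of an aldehyde bound to a borane.

Now the other end, the product `[BH2:9][O:2][CH2:7]c1cccc(F)c1`. There C7 carries two hydrogens, the former H9 among them, and the same ring. O2 stands between C7 and B9 with a single bond to each, B9 keeps two hydrogens, and the drawing shows no formal charges.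

As drawn, from left to right, this step is a hydride shift from boron to carbon in the Lewis adduct of a borane and a carbonyl compound.

Which bonds change, then? Compare the two drawings atom by atom. H9-C7 forms, and it is the one new bond. B9-H9 breaks, and it is the one bond lost. C7-O2 drops to a single bond. What about B9-O2? It is drawn single on both sides, so the drawings alone show no change there. H9 is the one atom that changes partners: it starts on B9 and ends on C7. Count the neighbours and you see the same thing from another side: C7 has three in the reactant and four in the product, while B9 has four in the reactant and three in the product. The chain of C7, O2 and B9 stays connected throughout, and the ring and its fluorine are drawn alike on both sides. So here is the question for the rest of this case: at the saddle point, how far along are these bonds?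

Counted from the minimum at the reactant end of the path, the energies are electronic, at B3LYP-D3(BJ)/def2-SVP in the gas phase; how far a bond has come is measured by the share made of its change in Wiberg bond order from end to end of the path. The barrier comes to 15.7 kcal/mol, the reaction energy to -32.2 kcal/mol. The saddle point in numbers: H9-C7 2.00 Å (bond order 0.09) and B9-H9 1.25 Å (bond order 0.83). The 180 steps of its class, computed alike, have a median of 11% for how far the two forming and breaking bonds have come at the saddle point, and eight of ten lie between 4% and 14%; here it is 12% on the mean: this step lies inside that span. Up to a reaction energy of -37.6 kcal/mol, their median, these steps make up the more downhill half, with saddle points at a median of 12%; the other half at 9%: 3 points apart, the more downhill half the further along, but step by step the tie is weak (a correlation of -0.23 between reaction energy and progress; short of -0.50): in this class the two halves do not part clearly; this step is of the less downhill half. Its class beside two others computed alike, in the order of their median reaction energies; each gives that median and the median of how far the bonds have come at the saddle points: this step's own class, 180 steps: -37.6 kcal/mol, 11%; 39 steps of the kind a 1,4-shift of a hydrogen from the syn alkyl group of a carbonyl oxide to its end oxygen: -17.0 kcal/mol, 43%; 37 steps of the kind a five-centre loss of nitrous acid from a nitroalkane: +18.9 kcal/mol, 61%. Within 7 points of the median of this step's class: there lie eight of ten or more of its steps, and so much a next step of the class has to allow for.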